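Student: How high is the barrier of this step, and how far does the number differ from one level of theory to another?

Tutor: Let us begin with what is drawn: `Br[c:4]1[cH:1][cH:2]o[cH:7]1.O=C/[CH:8]=[CH:3]/c1ccco1>>O=C[C@H:8]1[C@H:2]2O[C@H:7]([C:4](Br)=[CH:1]2)[C@@H:3]1c1ccco1`. Two molecules stand on the left. In the bromine-bearing furan ring, bromine sits on C4, and C4 is the direct neighbour of C7. C7 and C2 are the two reacting carbons of that ring, and both are bonded to the ring oxygen. In the other molecule, a formyl group sits on C8 and a furan ring sits on C3, and C8 and C3 are the two ends of a carbon-carbon double bond.

Now compare the two sides. C2-C8 forms and C7-C3 forms, so the ring oxygen ends up bridging C2 and C7. C8-C3 drops to a single bond, C2-C1 drops to a single bond, C4-C7 drops to a single bond, and C1-C4 rises to a double bond. The step drawn here, read from left to right, is a Diels-Alder reaction.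

At the saddle point the reacting atoms form a ring of six atoms, and the transition state is exo, with the formyl group s-cis to the reacting C8-C3 double bond. That saddle point and the minima on both sides were optimised at B3LYP-D3(BJ)/def2-SVP, and every other level here is a single point on those geometries.

What does a change of level do to the barrier? And how high is the barrier at each level? A word on the energies: unless something else is named, barriers are counted from the separated molecules and given in electronic energy, in the gas phase, at B3LYP-D3(BJ)/def2-SVP.

We take the shifts one level at a time. Going from B3LYP-D3(BJ)/def2-SVP to B3LYP/6-31G(d)//B3LYP-D3(BJ)/def2-SVP, in electronic energy in the gas phase, raises the barrier, counted from the separated molecules, by 11.4 kcal/mol. Turning to the next level, going from B3LYP-D3(BJ)/def2-SVP to M06-2X/def2-TZVP//B3LYP-D3(BJ)/def2-SVP, in electronic energy in the gas phase, raises the barrier, counted from the separated molecules, by 3.0 kcal/mol. And for the remaining level, going from B3LYP-D3(BJ)/def2-SVP to ωB97X-D/def2-TZVP//B3LYP-D3(BJ)/def2-SVP, in electronic energy in the gas phase, raises the barrier, counted from the separated molecules, by 5.4 kcal/mol.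

With the shifts in hand, the barriers themselves can stand side by side, in the same order of levels. On the geometries optimised at B3LYP-D3(BJ)/def2-SVP, the saddle point's and those of the minima on both sides, the barrier in electronic energy above the separated molecules in the gas phase comes to 18.1 kcal/mol at B3LYP-D3(BJ)/def2-SVP, 29.5 kcal/mol at B3LYP/6-31G(d), 21.1 kcal/mol at M06-2X/def2-TZVP and 23.5 kcal/mol at ωB97X-D/def2-TZVP.

One question remains: what energy separates the two sides of the step? Starting at the geometry's own level, the calculation gives a reaction energy of -3.6 kcal/mol at B3LYP-D3(BJ)/def2-SVP in the gas phase, in electronic energy, between the separate, relaxed molecules of the two sides. Next stands a reaction energy of 6.1 kcal/mol at B3LYP/6-31G(d)//B3LYP-D3(BJ)/def2-SVP in the gas phase, in electronic energy, between the separate, relaxed molecules of the two sides. Then comes a reaction energy of -5.2 kcal/mol at M06-2X/def2-TZVP//B3LYP-D3(BJ)/def2-SVP in the gas phase, in electronic energy, between the separate, relaxed molecules of the two sides. The last of the four is a reaction energy of -5.9 kcal/mol at ωB97X-D/def2-TZVP//B3LYP-D3(BJ)/def2-SVP in the gas phase, in electronic energy, between the separate, relaxed molecules of the two sides.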